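In `C1CC([C:3]([CH:1]=[C:9]=[O:8])=[O:10])C1.C[C:4]#[C:7]C>>C[c:4]1[o:10][c:3](C2CCC2)[cH:1][c:9](=[O:8])[c:7]1C` the bonds to make are O10-C4 and C9-C7, and no bond breaks outright; what remains is a shift of bond order along the atoms between them.

As drawn, from left to right, this step is a [4+2] cycloaddition of an alpha-oxoketene with an alkyne to a 4H-pyran-4-one.

The oxoketene is `C1CC([C:3]([CH:1]=[C:9]=[O:8])=[O:10])C1`. Its ketene unit runs C1, C9, O8: C1 is double-bonded to C9, and C9 is double-bonded to O8. C1 carries one hydrogen and a single bond to C3. C3 is a ketone carbon, double-bonded to O10, and its remaining substituent is a cyclobutyl group, which the reaction leaves untouched. Read from end to end, O10, C3, C1 and C9 make a chain of four atoms, and the two ends of that chain, O10 and C9, are the atoms that take up the new bonds.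

The alkyne is `C[C:4]#[C:7]C`. C4 and C7 are joined by a triple bond, and each carries one methyl group. The two carbons are alike as drawn, so either one can go to O10; the labels here send C4 to O10 and C7 to C9.

At the oxygen end, O10-C4 forms and O10-C3 drops to a single bond, which turns the ketone oxygen into an ether oxygen. Along the chain, C3-C1 rises to a double bond and C1-C9 drops to a single bond. At the other end, C9-C7 forms, and C4-C7 drops to a double bond. The product, `C[c:4]1[o:10][c:3](C2CCC2)[cH:1][c:9](=[O:8])[c:7]1C`, has a new six-membered ring with one oxygen in it, the two methyl groups on adjacent ring carbons, and O8 as its ketone oxygen.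

Both barriers count from the separated molecules, at B3LYP-D3(BJ)/def2-SVP, with geometries and harmonic frequencies of that level, as ideal gases at 298.15 K and 1 atm each; in this class two molecules meet at the saddle point.

The Gibbs free energy of activation is the electronic barrier plus the changes in zero-point energy and thermal enthalpy, plus the entropy term, which is minus the temperature times the change in entropy.

13.5 kcal/mol in electronic energy, 28.2 kcal/mol in free energy: a correction of +14.7 kcal/mol.

Two molecules become one unit at the saddle point, so free motion turns into vibration: the entropy term alone comes to +14.1 kcal/mol.

Over 239 counted reactions of the class: a median of +12.7 kcal/mol, +11.4 kcal/mol to +13.9 kcal/mol for four in five; here it lies over that range.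

Among these reactions a correction of +12.7 kcal/mol brought the electronic barrier to the one in free energy, within a margin of 1.3 kcal/mol, in at least four cases in five.

For this reaction the sum is 26.2 kcal/mol, the computed barrier 28.2 kcal/mol: a gap of 2.0 kcal/mol, outside the margin. This step's electronic barrier is better taken from ωB97M-V/def2-TZVP, which on the same geometries gives 21.2 kcal/mol.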